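`O=S(=O)(c1ccccc1)[N:2]=[N+:9]=[N-:3].C/[CH:1]=[CH:5]\[N+](=O)[O-]>>C[C@H:1]1[N:3]=[N:9][N:2](S(=O)(=O)c2ccccc2)[C@H:5]1[N+](=O)[O-]`

`O=S(=O)(c1ccccc1)[N:2]=[N+:9]=[N-:3].C/[CH:1]=[CH:5]\CC#N>>C[C@@H:1]1[N:3]=[N:9][N:2](S(=O)(=O)c2ccccc2)[C@@H:5]1CC#N`

One class holds both reactions shown: taken from left to right as drawn, either one is a 1,3-dipolar cycloaddition of an azide to an alkene.

One group separates these two reactions: the nitro member carries a nitro group on C5, and the cyanomethyl member carries a cyanomethyl group there. The left-hand side of each reaction holds two molecules. One is shared: phenylsulfonyl azide, with the nitrogen chain N2, N9, N3 and the sulfonyl sulfur on N2. The other is a small alkene with the double bond C1-C5, a methyl group on C1 and the varied group on C5.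

The right-hand side of each reaction holds one molecule, a five-membered ring of C1, N3, N9, N2 and C5. Two bonds are new on this side: N2-C5 forms, and N3-C1 forms. C5-C1 drops to a single bond. N2-N9 drops to a single bond. The formal charges on N9 and N3 are gone.

The varied group sits on C5, an atom whose bonds change, on both sides of the drawing. In the nitro member, the nitro nitrogen is bonded straight to C5. In the cyanomethyl member, a methylene carbon is bonded to C5, and the cyano group hangs on that methylene carbon, one atom away from C5. On the right-hand side, C5 is a ring carbon bonded to N2, the nitrogen that bears the sulfonyl group.

In the solvent model no structure is relaxed again: reactants and products stand as optimised in the gas phase; neither the kind of energy nor the level changes: each number is an electronic reaction energy at B3LYP-D3(BJ)/def2-SVP; lower means more negative or less positive, and a lower member is named only where the two differ by more than 1.0 kcal/mol; one definition serves both members: right-hand side less left-hand side, taken between the separate, relaxed molecules of the two sides.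

In the gas phase the nitro member shows a reaction energy of -29.4 kcal/mol, the cyanomethyl member one of -30.4 kcal/mol; with a difference of 1.0 kcal/mol no lower member is named.

The reaction energies in a conductor-like polarizable continuum model of toluene are -28.6 kcal/mol (the nitro member) and -30.7 kcal/mol (the cyanomethyl member): the cyanomethyl member is lower in reaction energy by 2.1 kcal/mol.

Run the cyanomethyl member's reaction forwards and the nitro member's backwards, on paper: the energy of that exchange is the cyanomethyl member's reaction energy less the nitro member's.

The shifts from the gas phase to the conductor-like model of toluene are +0.8 kcal/mol (the nitro member) and -0.3 kcal/mol (the cyanomethyl member); the difference reads -1.0 kcal/mol in the gas phase and -2.1 kcal/mol in the conductor-like model of toluene and so changes by 1.1 kcal/mol.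

In this class, where 837 pairs of 758 reactions are counted, the median shift of a reaction energy is 0.5 kcal/mol in size, the median change of a difference 0.3 kcal/mol; eight in ten differences change by 0.7 kcal/mol or less; of 574 pairs with a lower member in the gas phase, that member is still the lower in the conductor-like model of toluene in 541, the other one in none, and the call is too close in 33; this pair is one of the pairs counted for the class.

Looking ahead to the next pair of this class, the difference in the gas phase serves as the estimate in the conductor-like model of toluene, to within 0.7 kcal/mol eight times out of ten; the lower member stays the lower in 541 of 574 pairs that can be ranked; one reaction energy alone shifts by 0.5 kcal/mol in the median, more than the 0.3 kcal/mol of a difference but short of double; what is measured is the change of medium, not the error of the continuum model.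

This pair: a change of 1.1 kcal/mol in the difference, outside the 0.7 kcal/mol that covers eight pairs in ten; in the gas phase no lower member can be named, while in the conductor-like model of toluene the cyanomethyl member lies lower.

How often such an estimate holds was counted on some computed cases of the class; for further cases it may hold less often.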